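`C1CC[CH:9]=[N+:4]([O-:7])C1.COCC[C:2]#[CH:3]`

The two reactions of this case join the six-membered cyclic nitrone `[O-:7][N+:4]1=[CH:9]CCCC1` to a terminal alkyne. Among the reacting atoms, C9 sits in the ring of the nitrone, C3 is the alkyne end with its hydrogen, and C2 carries a methylene group. The methoxymethyl member is drawn as `C1CC[CH:9]=[N+:4]([O-:7])C1.COCC[C:2]#[CH:3]>>COCC[C:2]1=[CH:3][C@H:9]2CCCC[N:4]2[O:7]1`. C9-C3 forms, O7-C2 forms, C2-C3 drops from a triple to a double bond, and C9-N4 drops to a single bond. The product carries a five-membered ring fused to the original six-membered ring. The one change lies on the methylene at C2: it bears a methoxymethyl group in `[CH:3]#[C:2]CCOC` and an oxazol-2-yl group in `[CH:3]#[C:2]Cc1ncco1`. The varied group is thus joined to an atom next to C2, and none of the reacting atoms carries it.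

The forecaster reasoned that the ether oxygen would be electronically nearly silent at C2. It reasoned that the electron-poor oxazole ring would pull density inductively from its place one methylene away. A lowered vacant orbital on the alkyne should strengthen the main orbital interaction with the nitrone. The forecaster judged these effects to be weak because the methylene would insulate the group. The forecaster expected the oxazol-2-yl member to have the lower barrier, and it guessed a figure for the gap.

Unless something else is named, an energy here is an electronic energy at ωB97M-V/def2-TZVP on geometries from B3LYP-D3(BJ)/def2-SVP in the gas phase and a barrier is counted from the separated molecules. The blind forecast that the oxazol-2-yl member would have the lower barrier holds: the barrier in electronic energy above the separated molecules at ωB97M-V/def2-TZVP//B3LYP-D3(BJ)/def2-SVP in the gas phase for the methoxymethyl member, 14.9 kcal/mol, is higher than that for the oxazol-2-yl member, 12.8 kcal/mol. On the size of the gap, the blind forecast of 1.2 kcal/mol for the gap by which the oxazol-2-yl member would lie below the other, both barriers taken in electronic energy above the separated molecules at ωB97M-V/def2-TZVP//B3LYP-D3(BJ)/def2-SVP in the gas phase, came out 0.9 kcal/mol too small, which counts as a hit. Set side by side in the calculation, the barrier in electronic energy above the separated molecules at ωB97M-V/def2-TZVP//B3LYP-D3(BJ)/def2-SVP in the gas phase of the oxazol-2-yl member lies 2.1 kcal/mol below that of the methoxymethyl member.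

The five atoms C9, C3, C2, O7 and N4 form the ring of the transition state in each member. The bond beside the change is O7-C2, and C9-C3 stands at the alkyne end. The optimised structures have lengths of 2.15 Å for C9-C3 and 2.13 Å for O7-C2 at the transition state of the methoxymethyl member and lengths of 2.20 Å for C9-C3 and 2.13 Å for O7-C2 at the transition state of the oxazol-2-yl member. By bond order is meant the Wiberg bond order in the IAO basis, at B3LYP-D3(BJ)/def2-SVP. The two members are about the same in the O7-C2 distance, the share of its change in bond order that C9-C3 has made and the share of its change in bond order that O7-C2 has made, all at the transition state. The remaining question concerns C9-C3 alone. There, C9-C3 at the transition state of the oxazol-2-yl member, 2.20 Å, is longer than that bond at the transition state of the methoxymethyl member, 2.15 Å. For the position of the saddle point on the path, the transition state is early in both members.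

The step ends in the two fused products. At that end of the path, the reaction energy in electronic energy between the separate, relaxed molecules of the two sides at ωB97M-V/def2-TZVP//B3LYP-D3(BJ)/def2-SVP in the gas phase for the oxazol-2-yl member, -50.3 kcal/mol, is lower than that for the methoxymethyl member, -48.7 kcal/mol. One more pair of barriers remains: the barrier in electronic energy above the separated molecules at B3LYP-D3(BJ)/def2-SVP in the gas phase for the methoxymethyl member, 9.1 kcal/mol, and that for the oxazol-2-yl member, 8.5 kcal/mol, are about the same.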